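`C/[CH:3]=[CH:5]/[CH:7]=[CH2:4].O=C1OCC[C:1]1=[CH2:2]`

When people quote the barrier of this step, which number do they mean, given that several can be quoted?

Begin with the ring of six reacting atoms: C3, C5, C7 and C4 come from one molecule, C1 and C2 from the other. The reaction as drawn is `C/[CH:3]=[CH:5]/[CH:7]=[CH2:4].O=C1OCC[C:1]1=[CH2:2]>>C[C@H:3]1[CH:5]=[CH:7][CH2:4][CH2:2][C@@:1]12CCOC2=O`. As drawn, from left to right, this step is a Diels-Alder reaction. The open chain on the left carries a methyl group on C3, and its other end, C4, is a methylene end. The partner holds C1 in a five-membered ring, next to the carbonyl carbon of the ester group, and C2 is the methylene end attached to that ring. Two bonds form, C4-C2 and C3-C1. In the same step C7-C5 rises to a double bond, while C4-C7, C5-C3 and C2-C1 each drop to a single bond. C1 ends up in two rings, the new six-membered one and the original five-membered one. The transition state on this path is exo.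

Now, what is open? How high does the saddle point stand above the two separate molecules? Does that height change when the energy of the same geometries comes from another level? And where does the path end?

Every number needs a convention: here the level is ωB97M-V/def2-TZVP//B3LYP-D3(BJ)/def2-SVP in the gas phase, energies are told in electronic energy and a barrier is measured from the separated molecules, save where something else is named. With that settled, the calculation gives a barrier of 16.9 kcal/mol in electronic energy above the separated molecules at ωB97M-V/def2-TZVP//B3LYP-D3(BJ)/def2-SVP in the gas phase.

That is one answer to your question, and the same saddle point carries other values. Keep the geometries and change only the level of the energy. On the geometries optimised at B3LYP-D3(BJ)/def2-SVP, the saddle point's and those of the minima on both sides, the barrier in electronic energy above the separated molecules in the gas phase comes to 9.4 kcal/mol at B3LYP-D3(BJ)/def2-SVP, 9.0 kcal/mol at B3LYP-D3(BJ)/6-31G(d), 13.5 kcal/mol at M06-2X/6-311+G(d,p), 17.0 kcal/mol at ωB97X-D/def2-TZVP and 16.9 kcal/mol at ωB97M-V/def2-TZVP.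

Each of these values can be held against the level that made the geometries. Set against B3LYP-D3(BJ)/def2-SVP, B3LYP-D3(BJ)/6-31G(d)//B3LYP-D3(BJ)/def2-SVP moves the barrier, counted from the separated molecules, by 0.4 kcal/mol: the two values count as about the same; both barriers are in electronic energy in the gas phase. The next comparison brings in another level. Set against B3LYP-D3(BJ)/def2-SVP, M06-2X/6-311+G(d,p)//B3LYP-D3(BJ)/def2-SVP raises the barrier, counted from the separated molecules, by 4.1 kcal/mol; both barriers are in electronic energy in the gas phase. One pair remains. Set against B3LYP-D3(BJ)/def2-SVP, ωB97X-D/def2-TZVP//B3LYP-D3(BJ)/def2-SVP raises the barrier, counted from the separated molecules, by 7.6 kcal/mol; both barriers are in electronic energy in the gas phase.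

Now the other end of the path. The step has a -38.3 kcal/mol reaction energy in electronic energy between the minima at the two ends of the path at B3LYP-D3(BJ)/def2-SVP in the gas phase. The path also has a -42.4 kcal/mol reaction energy in electronic energy between the minima at the two ends of the path at ωB97M-V/def2-TZVP//B3LYP-D3(BJ)/def2-SVP in the gas phase.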